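`O=c1o[cH:4][cH:6][cH:9][c:8]1F.CC(C)(C)[C:3]#[CH:1]>>CC(C)(C)[C:3]1=[CH:1][C@@H:4]2OC(=O)[C@@:8]1(F)[CH:9]=[CH:6]2`

`O=c1o[cH:4][cH:6][cH:9][c:8]1F.COc1ccc([C:3]#[CH:1])cc1>>COc1ccc([C:3]2=[CH:1][C@H:4]3OC(=O)[C@:8]2(F)[CH:9]=[CH:6]3)cc1`

Taken from left to right as drawn, each of the two reactions is a Diels-Alder reaction of a 2-pyrone with an alkyne.

Both the tert-butyl member and the 4-methoxyphenyl member have the same molecule as one reactant on the left-hand side: a six-membered pyrone ring made up of the ring oxygen, the carbonyl carbon, C8, C9, C6 and C4, with fluorine on C8. The other reactant in each is a terminal alkyne, with hydrogen on C1 and the varied group on C3. The right-hand side of each is one bicyclic lactone. Two bonds are new there, C8-C3 and C4-C1. They close a six-membered carbocycle of C8, C3, C1, C4, C6 and C9, bridged between C8 and C4 by the carbonyl carbon and the ring oxygen. No link between two atoms is gone from the drawing; what differs elsewhere is the drawn bond type. C3-C1 is triple on the left and double on the right. C8-C9 and C6-C4 are double on the left and single on the right, and C9-C6 is single on the left and double on the right. The one group changed is the substituent on C3: a tert-butyl group in the tert-butyl member, a 4-methoxyphenyl group in the 4-methoxyphenyl member. On both sides it is bonded directly to C3, an atom whose bonds change. That atom is next to C1 on both sides and next to C8 on the right. The methoxy group stands further off, on the aryl ring carbon opposite the one bonded to C3.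

The four reaction energies are electronic energies, computed for the gas phase; which member has the lower, that is the more negative, reaction energy is said only for differences above 1.0 kcal/mol; the same structures, those optimised at B3LYP-D3(BJ)/def2-SVP, are used at both levels; for both members the reaction energy is taken between the separate, relaxed molecules of the two sides, right-hand side less left-hand side.

At B3LYP-D3(BJ)/def2-SVP, -39.2 kcal/mol is computed as the reaction energy of the tert-butyl member, -37.5 kcal/mol as that of the 4-methoxyphenyl member; the two differ by 1.7 kcal/mol, with the tert-butyl member the lower.

The tert-butyl member's reaction energy at B3LYP-D3(BJ)/def2-TZVP amounts to -30.4 kcal/mol, the 4-methoxyphenyl member's to -29.9 kcal/mol: too close to call, the difference being 0.5 kcal/mol.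

Subtracting the tert-butyl member's reaction energy from the 4-methoxyphenyl member's gives the energy of a formal exchange: the 4-methoxyphenyl member's reaction forwards, the tert-butyl member's backwards.

From B3LYP-D3(BJ)/def2-SVP to B3LYP-D3(BJ)/def2-TZVP, +8.8 kcal/mol is the shift of the tert-butyl member's reaction energy and +7.6 kcal/mol that of the 4-methoxyphenyl member's; that takes the difference from +1.7 kcal/mol to +0.5 kcal/mol: a change of 1.2 kcal/mol.

Within the class (550 counted pairs from 320 reactions), 0.6 kcal/mol is the median size of a difference's change, 7.0 kcal/mol that of a reaction energy's shift; in eight pairs out of ten the change is 1.0 kcal/mol or less; a lower member can be named at B3LYP-D3(BJ)/def2-SVP in 430 pairs: at B3LYP-D3(BJ)/def2-TZVP the same member is lower in 391, the other in none, and the call is too close in 39; this pair was itself counted for the class.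

If a further pair from the class is to be judged, carry the difference at B3LYP-D3(BJ)/def2-SVP over unchanged; eight times out of ten the difference at B3LYP-D3(BJ)/def2-TZVP lies within 1.0 kcal/mol of that; in 391 of the 430 ranked pairs the lower member stays the same; a difference changes by 0.6 kcal/mol in the median, a reaction energy on its own shifts by 7.0 kcal/mol: at least twice as much; what is measured is the change of level, not the error of either level.

For this pair the rule is off by 1.2 kcal/mol, a miss outside the 1.0 kcal/mol that covers eight pairs in ten; the ranking that can be given at B3LYP-D3(BJ)/def2-SVP, with the tert-butyl member lower, is too close to call at B3LYP-D3(BJ)/def2-TZVP.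

How often such an estimate holds was counted on some computed cases of the class; for further cases it may hold less often.

The reaction energies are better taken from ωB97M-V/def2-TZVP, which on the same geometries gives -40.3 kcal/mol for the tert-butyl member and -39.5 kcal/mol for the 4-methoxyphenyl member.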